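Question: how high is the barrier of the cycloaddition `CO[C:5]([CH:6]=[CH2:2])=[CH2:8].O=C[C:4](Cl)=[CH2:1]>>CO[C:5]1=[CH:6][CH2:2][CH2:1][C@:4](Cl)(C=O)[CH2:8]1`, and from where and how is it counted?

Start with the groups on the reacting atoms. In `CO[C:5]([CH:6]=[CH2:2])=[CH2:8]` the methoxy group sits on C5, the inner carbon next to the methylene end C8, and C6 links C5 to the other methylene end, C2. In `O=C[C:4](Cl)=[CH2:1]` C4 carries both the chlorine and the aldehyde group, and C1 is a plain methylene end. C2-C1 forms and C8-C4 forms, so a six-membered ring closes. In the product `CO[C:5]1=[CH:6][CH2:2][CH2:1][C@:4](Cl)(C=O)[CH2:8]1` C4 is a quaternary carbon bearing chlorine and the aldehyde group. The reacting atoms form a ring of six at the exo transition state, where the aldehyde carbonyl is s-cis to the reacting C4-C1 double bond.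

From the structures the forecaster reasoned that the methoxy group feeds electron density to the diene ends and that the aldehyde draws density from C1. Such a pairing should bring the barrier below that of unsubstituted partners. The forecaster argued that trading two pi bonds for two sigma bonds should release much energy, but expected the quaternary carbon to take something away from that release.

Now the energies, with their convention stated: barriers are counted from the separated molecules; unless something else is named they are given in electronic energy, in the gas phase, at ωB97M-V/def2-TZVP//B3LYP-D3(BJ)/def2-SVP. For the climb to the saddle point the calculation gives a barrier of 17.8 kcal/mol in electronic energy above the separated molecules at ωB97M-V/def2-TZVP//B3LYP-D3(BJ)/def2-SVP in the gas phase. The blind forecast of 14.5 kcal/mol for the barrier in electronic energy above the separated molecules at ωB97M-V/def2-TZVP//B3LYP-D3(BJ)/def2-SVP in the gas phase came out 3.3 kcal/mol too low. On the energy of the whole reaction, the blind forecast of -36.0 kcal/mol for the reaction energy in electronic energy between the separate, relaxed molecules of the two sides at ωB97M-V/def2-TZVP//B3LYP-D3(BJ)/def2-SVP in the gas phase came out 12.8 kcal/mol too high.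

The starting point of the count comes next. The two partners form a complex, and from it the same saddle point stands at a barrier of 21.6 kcal/mol in electronic energy above the complex of the two partners at ωB97M-V/def2-TZVP//B3LYP-D3(BJ)/def2-SVP in the gas phase. At the level of the geometry itself, counted from the complex of the two partners the barrier in electronic energy at B3LYP-D3(BJ)/def2-SVP in the gas phase is 6.2 kcal/mol higher than counted from the separated molecules. The depth of the complex is no sharp number here: in a double-zeta basis close partners borrow each other's basis functions, and that lowers both the complex and the transition state by a few kcal/mol against the separated molecules.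

Then the level of theory: with the saddle point and the minima on both sides kept as optimised at B3LYP-D3(BJ)/def2-SVP, the barrier in electronic energy above the separated molecules in the gas phase comes to 9.5 kcal/mol at B3LYP-D3(BJ)/def2-SVP, 19.1 kcal/mol at B3LYP/6-31G(d), 13.2 kcal/mol at B3LYP-D3(BJ)/def2-TZVP, 17.8 kcal/mol at ωB97X-D/def2-TZVP and 17.8 kcal/mol at ωB97M-V/def2-TZVP. Against the geometry's own level, in electronic energy in the gas phase, the change from B3LYP-D3(BJ)/def2-SVP to B3LYP-D3(BJ)/def2-TZVP//B3LYP-D3(BJ)/def2-SVP raises the barrier, counted from the separated molecules, by 3.7 kcal/mol. With another functional, in electronic energy in the gas phase, the change from B3LYP-D3(BJ)/def2-SVP to ωB97X-D/def2-TZVP//B3LYP-D3(BJ)/def2-SVP raises the barrier, counted from the separated molecules, by 8.3 kcal/mol.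

The medium stands at the end. For acetonitrile, going from the gas phase to the SMD (solvation model based on density) continuum model of acetonitrile at B3LYP-D3(BJ)/def2-SVP, in electronic energy, lowers the barrier, counted from the separated molecules, by 1.2 kcal/mol. For toluene, going from the gas phase to the SMD (solvation model based on density) continuum model of toluene at B3LYP-D3(BJ)/def2-SVP, in electronic energy, moves the barrier, counted from the separated molecules, by 0.8 kcal/mol, which counts as about the same.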